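Start with the two molecules as drawn, and ask what sits on each reacting atom. The first partner is `C/[N+:3]([O-:1])=[CH:2]/c1ccc(F)cc1`. Its reacting atoms are O1, N3 and C2: O1 carries the formal negative charge, N3 the formal positive charge and a methyl group, and C2 carries one hydrogen and the fluorophenyl ring. The second partner is `FC(F)(F)[C:7]#[CH:9]`. Here C7 bears the trifluoromethyl group and C9 bears only a hydrogen.

Which ways can these two meet? There are two. On the substituted carbon at carbon path, C2-C7 forms and O1-C9 forms, which gives `C[N:3]1[O:1][CH:9]=[C:7](C(F)(F)F)[C@@H:2]1c1ccc(F)cc1`. On the substituted carbon at oxygen path, the alkyne is turned round: C2-C9 forms and O1-C7 forms, which gives `C[N:3]1[O:1][C:7](C(F)(F)F)=[CH:9][C@H:2]1c1ccc(F)cc1`. In both drawings the bond from C2 to N3 goes from double to single and the triple bond of the alkyne goes to a double bond. At either transition state the reacting atoms form a ring of five atoms.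

What would you say from the structures alone? The forecaster reasoned that O1 would be the nucleophilic end of the first partner. It reasoned that the trifluoromethyl group would pull electron density out of the triple bond, and that C9 should then be the electrophilic carbon of the alkyne. To the forecaster, C7 should be the match for C2. The forecaster thought that joining the aryl-bearing carbon to the trifluoromethyl-bearing carbon would bring two large groups close together. It judged that this penalty would be small, and that the electronic pairing should decide by a narrow margin. The forecaster expected that the substituted carbon at carbon path would have the lower barrier.

Before any energy, the convention: the level is ωB97M-V/def2-TZVP//B3LYP-D3(BJ)/def2-SVP in the gas phase and the energies are given in electronic energy, unless something else is named; a barrier is counted from the separated molecules. On the question of which barrier lies below the other, the blind forecast that the substituted carbon at carbon path would have the lower barrier holds: the barrier in electronic energy above the separated molecules at ωB97M-V/def2-TZVP//B3LYP-D3(BJ)/def2-SVP in the gas phase on the substituted carbon at carbon path, 9.3 kcal/mol, is lower than that on the substituted carbon at oxygen path, 10.8 kcal/mol. The blind forecast of 1.5 kcal/mol for the gap by which the substituted carbon at carbon path would lie below the other, both barriers taken in electronic energy above the separated molecules at ωB97M-V/def2-TZVP//B3LYP-D3(BJ)/def2-SVP in the gas phase, came out exactly right, which counts as a hit.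

Now the verdict of the calculation itself. Between the two saddle points, the barrier in electronic energy above the separated molecules at ωB97M-V/def2-TZVP//B3LYP-D3(BJ)/def2-SVP in the gas phase of the substituted carbon at oxygen path lies 1.5 kcal/mol above that of the substituted carbon at carbon path. On that basis the substituted carbon at carbon path is favoured over the substituted carbon at oxygen path, of the paths computed.

What sets the two transition states apart? One definition is needed here: by bond order is meant the Wiberg bond order in the IAO basis, by charge the IAO charge, at B3LYP-D3(BJ)/def2-SVP. Begin with what they share. The calculation finds that the transition state is early in both paths. Beyond that, the two paths are about the same in the mean share of their change in bond order that the two forming bonds have made, the charge on C2 and the charge on O1, all at the transition state. That leaves the alkyne carbons and the balance of the changing bonds.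

Look at the alkyne carbons, one path at a time. The optimised saddle point has -0.18 e on C7 at the transition state of the substituted carbon at carbon path and -0.09 e on C9. Its rival has -0.23 e on C9 at the transition state of the substituted carbon at oxygen path and -0.05 e on C7.

How evenly do the bonds change? In the computed bond orders, the synchronicity at the transition state of the substituted carbon at carbon path, 0.92, is smaller than that at the transition state of the substituted carbon at oxygen path, 0.98.

And the products? For the two five-membered rings, the reaction energy in electronic energy between the separate, relaxed molecules of the two sides at ωB97M-V/def2-TZVP//B3LYP-D3(BJ)/def2-SVP in the gas phase on the substituted carbon at oxygen path, -50.2 kcal/mol, is higher than that on the substituted carbon at carbon path, -54.2 kcal/mol.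

How do the barriers look at the level of the geometries? There the barrier in electronic energy above the separated molecules at B3LYP-D3(BJ)/def2-SVP in the gas phase on the substituted carbon at oxygen path, 6.9 kcal/mol, is higher than that on the substituted carbon at carbon path, 4.7 kcal/mol.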